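`C=CC[N+:2](=[CH2:4])[O-:3].C/[CH:6]=[CH:5]/CO`

Before any energy is trusted, it pays to ask which atoms are involved at all. The ring in which the bonds change has five atoms: C4, N2 and O3 come from `C=CC[N+:2](=[CH2:4])[O-:3]`, while C5 and C6 come from `C/[CH:6]=[CH:5]/CO`. In the nitrogen partner, N2 carries a formal positive charge, a double bond to the methylene carbon C4, and a single bond to O3, which carries the formal negative charge. An allyl group hangs on N2 and stays as it is. In the other partner, C6 bears a methyl group, C5 bears a hydroxymethyl group, and the two carbons are joined by a double bond.

The product `C=CC[N:2]1[CH2:4][C@H:6](C)[C@@H:5](CO)[O:3]1` tells what has to happen. C4-C6 forms. O3-C5 forms. C4-N2 drops to a single bond, and C6-C5 drops to a single bond as well. The formal charges on N2 and O3 are gone in the product, and a ring of five atoms stands where two open molecules stood. The calculated transition state is the endo one.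

What remains open cannot be read from drawings. Does the path run through one stage or through an intermediate? Where on the path does the transition state lie? How long are the two new bonds there, and how high is the energy? And where do the atoms stand once the changes are all but done?

Two conventions have to be fixed before any value can be weighed. On the energies: what follows is electronic energy at B3LYP-D3(BJ)/def2-SVP in the gas phase wherever nothing else is named, with each barrier counted from the complex of the two partners. On the bonds: the bond orders are of Wiberg's kind, in the IAO basis.

The question of an intermediate comes up at once, and here the path has a single stage. There is then a single saddle point to locate. What has to be known about it is the state of the two new contacts and the energy at that place: at 47% of the stretch of the path in which the bonds change the electronic energy at B3LYP-D3(BJ)/def2-SVP in the gas phase is 16.7 kcal/mol above the complex of the two partners, with C4-C6 at 2.10 Å (bond order 0.43), O3-C5 at 2.20 Å (0.32). A sceptic also asks how such a position is to be classed, and judged by how far the bond changes have come, the transition state is early.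

Each new bond has a mark of its own along the path. For the carbon-carbon contact, C4-C6 is half changed at 50% of the stretch of the path in which the bonds change. For the oxygen-carbon contact, O3-C5 is half changed at 59% of that stretch.

Now the height itself. The path's own top corresponds to a 16.7 kcal/mol barrier in electronic energy above the complex of the two partners at B3LYP-D3(BJ)/def2-SVP in the gas phase. One method alone deserves a check on the same geometry, and that check yields a 19.2 kcal/mol barrier in electronic energy above the complex of the two partners at ωB97M-V/def2-TZVP//B3LYP-D3(BJ)/def2-SVP in the gas phase.

What is left to look at is the product end, where the lengths of the two ring bonds and the energy of the closing ring are the things to know: at 98% of the stretch of the path in which the bonds change the electronic energy at B3LYP-D3(BJ)/def2-SVP in the gas phase is 13.1 kcal/mol below the complex of the two partners, with C4-C6 at 1.57 Å (bond order 0.95), O3-C5 at 1.60 Å (0.84).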